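What separates the barrier of this step in two calculations on one set of geometries, and what is to be allowed for on a next step of its class? In `C#[C:8][CH2:1][NH:3][C:7](=O)OO>>[NH:3]=[CH2:1].C#[C:8][C:7](=O)OO`, the reactant is a single open chain: C1 is a methylene carbon standing between N3 and the alkyne carbon C8, whose triple bond runs to a terminal carbon bearing one hydrogen; N3 bears one hydrogen and is joined to the carbonyl carbon C7, and C7 carries, beside its doubly bonded oxygen, a hydroperoxy group. The steps classed with this one are steps that start from one molecule, taken from two public data sets and computed anew; they share one pattern of bonds with it: a carbon-carbon bond forms, a carbon-carbon bond breaks, a carbon-nitrogen bond breaks and a carbon-nitrogen single bond becomes a double bond. Membership goes by the changing bonds and by which of them share an atom, not by what else the molecule bears; the largest member has 10 non-hydrogen atoms. The step takes one molecule to two. C1-C8 breaks, which parts the alkyne carbon from the methylene carbon, and N3-C7 breaks, which parts the carbonyl carbon from the nitrogen. C7-C8 forms as the new carbon-carbon bond, and C1-N3 rises to a double bond. At the saddle point C1, N3, C7 and C8 form a ring of four atoms. One product is methanimine, in which C1 bears two hydrogens and N3 one hydrogen beside their new double bond. In the other product C8 is bonded directly to C7, which now bears the ethynyl group, its doubly bonded oxygen and the hydroperoxy group. On geometries from B3LYP-D3(BJ)/def2-SVP throughout: electronic energies in the gas phase, with barriers from the minimum at the reactant end of the path. At B3LYP/def2-SVP this step's barrier is 97.6 kcal/mol, at B3LYP-D3(BJ)/def2-SVP 96.8 kcal/mol: a move by -0.8 kcal/mol. Eight of ten of the 162 steps of its class computed alike show a move between -1.7 kcal/mol and +0.2 kcal/mol, with a median of -0.6 kcal/mol: this step lies inside that span. Here the allowance outweighs the class's median move, -0.6 kcal/mol; take the barrier at B3LYP/def2-SVP of a next step computed alike and add the median of its class; the barrier at B3LYP-D3(BJ)/def2-SVP should lie within 1.1 kcal/mol of that: of the steps counted, eight of ten or more bear that out. If nothing is added, this step's barrier at B3LYP/def2-SVP is 0.8 kcal/mol off the one at B3LYP-D3(BJ)/def2-SVP; the sum with the median, 97.0 kcal/mol, is 0.2 kcal/mol off, within the allowance. This step is one of the 162 steps counted.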